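Start with the ring of five atoms in which the bonds change, and read it off the reaction as drawn: `Br[C:5]#[N+:1][O-:9].C/[N:7]=[CH:3]/CC(F)(F)F>>C[N:7]1[C:5](Br)=[N:1][O:9][C@@H:3]1CC(F)(F)F`. C5, N1 and O9 belong to one molecule, which also holds the bromine on C5. N7 and C3 belong to the other, with a methyl group on N7 and, on C3, a methylene that leads to the trifluoromethyl group. Two bonds form: C5-N7 and O9-C3. C5-N1 is drawn as a triple bond on the left and a double bond on the right, and N7-C3 drops to a single bond.

The step drawn here, read from left to right, is a 1,3-dipolar cycloaddition of a nitrile oxide to an imine.

Now, how high is the barrier of this step? Counted from where? And what becomes of the number when you change the method or add a solvent?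

Let us fix the terms: the level is ωB97M-V/def2-TZVP//B3LYP-D3(BJ)/def2-SVP in the gas phase and the energies are given in electronic energy, unless something else is named; a barrier is counted from the separated molecules. For this step the calculation gives a barrier of 9.1 kcal/mol in electronic energy above the separated molecules at ωB97M-V/def2-TZVP//B3LYP-D3(BJ)/def2-SVP in the gas phase.

But is that the only place to start counting? The two partners can also meet in a complex, and that minimum at the reactant end of the path is a starting point of its own. Start there and you meet a barrier of 14.1 kcal/mol in electronic energy above the complex of the two partners at ωB97M-V/def2-TZVP//B3LYP-D3(BJ)/def2-SVP in the gas phase. You now have two starting points for one saddle point. How far apart do they lie? Counted from the complex of the two partners the barrier in electronic energy at B3LYP-D3(BJ)/def2-SVP in the gas phase is 6.8 kcal/mol higher than counted from the separated molecules. Keep basis-set superposition in mind: with a double-zeta basis, partners that sit close use each other's basis functions, so the complex and the saddle point both come out a few kcal/mol too low relative to the separated molecules.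

Next, hold the structures still and change the method. What happens to the number? The barrier in electronic energy above the separated molecules in the gas phase, always with the saddle point and the minima on both sides as optimised at B3LYP-D3(BJ)/def2-SVP, comes to 4.6 kcal/mol at B3LYP-D3(BJ)/def2-SVP, 2.7 kcal/mol at B3LYP-D3(BJ)/6-31G(d), 8.0 kcal/mol at M06-2X/6-31G(d), 11.7 kcal/mol at M06-2X/def2-TZVP and 9.1 kcal/mol at ωB97M-V/def2-TZVP. Which way does each method move it from the level of the geometry? Swap the basis set alone, and the answer reads: set against B3LYP-D3(BJ)/def2-SVP, B3LYP-D3(BJ)/6-31G(d)//B3LYP-D3(BJ)/def2-SVP lowers the barrier, counted from the separated molecules, by 1.9 kcal/mol, both in electronic energy in the gas phase. Swap the functional as well: set against B3LYP-D3(BJ)/def2-SVP, M06-2X/6-31G(d)//B3LYP-D3(BJ)/def2-SVP raises the barrier, counted from the separated molecules, by 3.4 kcal/mol, both in electronic energy in the gas phase. Swap both: set against B3LYP-D3(BJ)/def2-SVP, M06-2X/def2-TZVP//B3LYP-D3(BJ)/def2-SVP raises the barrier, counted from the separated molecules, by 7.1 kcal/mol, both in electronic energy in the gas phase.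

Last, put a solvent around the molecules. What does a continuum do to the barrier? With one model, going from the gas phase to a conductor-like polarizable continuum model of acetonitrile at B3LYP-D3(BJ)/def2-SVP, in electronic energy, raises the barrier, counted from the separated molecules, by 1.9 kcal/mol. With a second model of the same solvent, going from the gas phase to the SMD (solvation model based on density) continuum model of acetonitrile at B3LYP-D3(BJ)/def2-SVP, in electronic energy, moves the barrier, counted from the separated molecules, by 0.8 kcal/mol, which counts as about the same. With another solvent, going from the gas phase to the SMD (solvation model based on density) continuum model of toluene at B3LYP-D3(BJ)/def2-SVP, in electronic energy, moves the barrier, counted from the separated molecules, by 0.5 kcal/mol, which counts as about the same.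

And where does the step lead? The step shows a reaction energy in electronic energy between the minima at the two ends of the path at ωB97M-V/def2-TZVP//B3LYP-D3(BJ)/def2-SVP in the gas phase that comes to -46.7 kcal/mol. The same step shows a reaction energy in electronic energy between the minima at the two ends of the path at B3LYP-D3(BJ)/def2-SVP in the gas phase that comes to -40.0 kcal/mol.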